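Look at the groups on the reacting atoms: in `Fc1cc(F)cc([C:1]#[N+:2][S-:7])c1.C[C:9]#[C:4]Br>>C[c:9]1[s:7][n:2][c:1](-c2cc(F)cc(F)c2)[c:4]1Br` a difluorophenyl ring sits on C1, a bromine atom on C4 and a methyl group on C9. As drawn, from left to right, this step is a 1,3-dipolar cycloaddition of a nitrile sulfide to an alkyne.

What are the two molecules? The nitrile sulfide `Fc1cc(F)cc([C:1]#[N+:2][S-:7])c1` holds a chain of three atoms: C1, N2 and S7. C1 is triply bonded to N2, N2 bears a formal plus charge, and S7, at the open end of the chain, bears a formal minus charge. The phenyl ring on C1 has two fluorine atoms, and each stands meta to the ring carbon that holds C1. The alkyne `C[C:9]#[C:4]Br` has its triple bond between C4 and C9, and you can see at once that its two ends differ: one carries bromine, the other methyl.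

Which end meets which? As drawn, C1 meets C4, the carbon with the bromine, and S7 meets C9, the carbon with the methyl group. So two bonds form in this step: C1-C4 and S7-C9. And what becomes of the two triple bonds? C1-N2, triple on the left, stands as a ring bond on the right. C4-C9, triple on the left, is a ring bond on the right as well. No bond breaks as drawn, and the formal charges on N2 and S7 are gone from the product.

The product `C[c:9]1[s:7][n:2][c:1](-c2cc(F)cc(F)c2)[c:4]1Br` holds a new five-membered ring of S7, N2, C1, C4 and C9. S7 now bears C9, and C1 and C4 keep the difluorophenyl ring and the bromine atom.

The geometries come from B3LYP-D3(BJ)/def2-SVP; the barriers, electronic energies in the gas phase, count from the separated molecules. Between M06-2X/def2-TZVP and ωB97M-V/def2-TZVP this step's barrier moves by -2.8 kcal/mol: from 14.9 kcal/mol to 12.1 kcal/mol. Eight of ten of the 298 steps of its class computed alike show a move between -2.5 kcal/mol and -1.2 kcal/mol, with a median of -1.8 kcal/mol: this step lies under the lower end of that span. In eight of ten or more of these steps the class's median, added to the barrier at M06-2X/def2-TZVP, gave the barrier at ωB97M-V/def2-TZVP to within 0.7 kcal/mol: on a next step of the class computed alike allow for that much. For this step the sum did not come within the allowance: 13.1 kcal/mol, 1.0 kcal/mol from its barrier at ωB97M-V/def2-TZVP.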